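`FC(F)(F)[C:7](C(F)(F)F)=[O+:4][O-:6].[OH2:1]>>FC(F)(F)[C:7](C(F)(F)F)([O:4][OH:6])[OH:1]`

`N#Cc1ccc([C:7](c2ccc(C#N)cc2)=[O+:4][O-:6])cc1.[OH2:1]>>N#Cc1ccc([C:7](c2ccc(C#N)cc2)([O:4][OH:6])[OH:1])cc1`

Taken from left to right as drawn, the one reaction is an addition of the O-H bond of a single water or alcohol molecule across a carbonyl oxide, computed in the gas phase and so is the other.

Same in both reactions: the reacting core and its partner on the left-hand side. The core is C7 double-bonded to O4, with O4 formally positive and bonded to O6, which is formally negative. The partner is one water molecule: O1 bearing H1 and a second hydrogen. On the right-hand side of each reaction stands one neutral molecule. There C7 carries a hydroxyl group through O1, plus a chain of O4, O6 and H1 in that sequence.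

Bond changes, the same for both members: C7-O1 forms and O6-H1 forms, while O1-H1 breaks. C7-O4 drops to a single bond, and both formal charges are gone.

The one change between the members is the group on C7. In the trifluoromethyl member, C7 carries two trifluoromethyl groups, each bonded through its carbon. In the 4-cyanophenyl member, C7 carries two 4-cyanophenyl groups, each bonded through a ring carbon, with the cyano group at the opposite ring position. On both sides of each reaction the group stands directly on C7, an atom whose bonds change. The fluorine atoms and the cyano groups lie further off.

The four numbers rest on the structures optimised at B3LYP-D3(BJ)/def2-SVP, on which the harmonic frequencies are computed at the same level; two reaction energies within 1.0 kcal/mol of each other are too close to call; otherwise the more negative one is named as the lower; neither the level nor the medium changes: each number is a reaction energy at B3LYP-D3(BJ)/def2-SVP in the gas phase; right-hand side less left-hand side, taken between the separate, relaxed molecules of the two sides: that is either member's reaction energy; in the free energies the temperature is 298.15 K and each molecule is an ideal gas at 1 atm; two molecules end as one in both reactions: translation and rotation are given up for vibration, a loss of entropy that the free energy counts and the electronic energy does not.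

In electronic energy, -60.9 kcal/mol is computed as the reaction energy of the trifluoromethyl member, -42.7 kcal/mol as that of the 4-cyanophenyl member; the trifluoromethyl member's reaction energy is the lower of the two, by 18.2 kcal/mol.

Taken in free energy, the reaction energy is -46.4 kcal/mol in the trifluoromethyl member's case and -29.4 kcal/mol in the 4-cyanophenyl member's: a difference of 17.0 kcal/mol, and the trifluoromethyl member lies lower.

The difference, the 4-cyanophenyl member's reaction energy less the trifluoromethyl member's, is what a formal exchange would cost or give: the 4-cyanophenyl member's reaction forwards together with the trifluoromethyl member's backwards.

From electronic energy to free energy, +14.5 kcal/mol is the shift of the trifluoromethyl member's reaction energy and +13.3 kcal/mol that of the 4-cyanophenyl member's; the difference was +18.2 kcal/mol and becomes +17.0 kcal/mol: a change of 1.2 kcal/mol.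

In this class, where 132 pairs of 95 reactions are counted, signs aside, the median is 15.4 kcal/mol for a reaction energy's shift and 0.7 kcal/mol for a difference's change, and 1.6 kcal/mol bounds the change in eight pairs out of ten; a lower member is named in electronic energy in 87 pairs; in free energy that member stays lower in 79, gives way in 1, and the call is too close in 7; that count includes this pair.

Looking ahead to the next pair of this class, the difference in free energy can be put equal to the one in electronic energy, a rule that is off by 1.6 kcal/mol or less eight times out of ten; of the 87 ranked pairs the ranking survives in 79; single reaction energies are shifted at least twice as much, 15.4 kcal/mol against 0.7 kcal/mol in the median; the counts compare one setting with the other and give no verdict on the harmonic treatment.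

Held against that rule, this pair's difference changes by 1.2 kcal/mol, within the rule's 1.6 kcal/mol; the trifluoromethyl member stays the lower member, in electronic energy and in free energy.

How often such an estimate holds was counted on some computed cases of the class; for further cases it may hold less often.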